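`COC(=O)[C:2](C)=[N+:7]=[N-:1].Cl[C:9]#[CH:8]`

Notes to self on one cycloaddition and on what its barrier means. The ring in which the bonds change has five atoms: C2, N7 and N1 from `COC(=O)[C:2](C)=[N+:7]=[N-:1]`, and C9 and C8 from `Cl[C:9]#[CH:8]`. C2 carries the methyl group and the ester group, and N1 is the terminal nitrogen with the formal negative charge. C9 bears the chlorine, C8 the hydrogen. C2-C8 forms and N1-C9 forms, which closes the ring of `COC(=O)[C@:2]1(C)[N:7]=[N:1][C:9](Cl)=[CH:8]1`. As drawn, C2-N7 drops to a single bond and the triple bond C8-C9 becomes a double bond. In the transition state, the ester carbonyl group is s-trans to the reacting C2-N7 double bond.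

How high is the saddle point, and how does the answer depend on what is counted? The convention comes before any value: energies are given in electronic energy at ωB97M-V/def2-TZVP//B3LYP-D3(BJ)/def2-SVP in the gas phase, unless something else is named, and a barrier is counted from the separated molecules. For the bare electronic quantity I get a barrier in electronic energy above the separated molecules at ωB97M-V/def2-TZVP//B3LYP-D3(BJ)/def2-SVP in the gas phase that comes to 17.1 kcal/mol.

Now the kind of energy, one rung at a time. With the vibrational ground level included, going from electronic energy to electronic energy with zero-point energy at B3LYP-D3(BJ)/def2-SVP in the gas phase moves the barrier, counted from the separated molecules, by 0.7 kcal/mol, which counts as about the same. One rung on, going from electronic energy to enthalpy at B3LYP-D3(BJ)/def2-SVP in the gas phase moves the barrier, counted from the separated molecules, by 0.0 kcal/mol, which counts as about the same. The free energy of activation is the free energy of the saddle point minus that of the starting molecules, each taken with its thermal and entropic terms at a chosen temperature and standard state. On that rung, going from electronic energy to free energy (harmonic, 1 atm) at B3LYP-D3(BJ)/def2-SVP in the gas phase raises the barrier, counted from the separated molecules, by 12.1 kcal/mol. The calculation then has a barrier in free energy (harmonic, 1 atm) above the separated molecules at ωB97M-V/def2-TZVP//B3LYP-D3(BJ)/def2-SVP in the gas phase that comes to 29.2 kcal/mol. What does another treatment of the low modes do? With it the same saddle point has a barrier in free energy (low modes after Grimme, 1 atm) above the separated molecules at ωB97M-V/def2-TZVP//B3LYP-D3(BJ)/def2-SVP in the gas phase that comes to 29.4 kcal/mol. The standard state is the remaining choice in this ladder; I come back to it at the end, it is the value I want to carry away.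

Next the level of theory, on unchanged geometries. Side by side, the barrier in electronic energy above the separated molecules in the gas phase, always with the saddle point and the minima on both sides as optimised at B3LYP-D3(BJ)/def2-SVP, comes to 14.0 kcal/mol at B3LYP-D3(BJ)/def2-SVP, 18.8 kcal/mol at B3LYP/6-31G(d), 19.1 kcal/mol at M06-2X/def2-TZVP, 15.3 kcal/mol at PBE0-D3(BJ)/def2-TZVP and 17.1 kcal/mol at ωB97M-V/def2-TZVP. Each can also be read as a shift against the level of the geometry. For the older basis, set against B3LYP-D3(BJ)/def2-SVP, B3LYP/6-31G(d)//B3LYP-D3(BJ)/def2-SVP raises the barrier, counted from the separated molecules, by 4.9 kcal/mol, both in electronic energy in the gas phase (this shift includes the effect of dropping the dispersion correction). For the next functional, set against B3LYP-D3(BJ)/def2-SVP, M06-2X/def2-TZVP//B3LYP-D3(BJ)/def2-SVP raises the barrier, counted from the separated molecules, by 5.2 kcal/mol, both in electronic energy in the gas phase. And for another, set against B3LYP-D3(BJ)/def2-SVP, PBE0-D3(BJ)/def2-TZVP//B3LYP-D3(BJ)/def2-SVP raises the barrier, counted from the separated molecules, by 1.3 kcal/mol, both in electronic energy in the gas phase. I note these as they stand and rank none of them.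

Back to the standard state, harmonic treatment again: the computed result is a barrier in free energy (harmonic, 1 M) above the separated molecules at ωB97M-V/def2-TZVP//B3LYP-D3(BJ)/def2-SVP in the gas phase that comes to 27.3 kcal/mol.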